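`Cl[C:7]#[N+:4][O-:3].CC(C)(C)[C:5](c1ncco1)=[S:2]>>CC(C)(C)[C@:5]1(c2ncco2)[O:3][N:4]=[C:7](Cl)[S:2]1`

`[CH:7]#[N+:4][O-:3].CC(C)(C)[C:5](c1ncco1)=[S:2]>>CC(C)(C)[C@:5]1(c2ncco2)[O:3][N:4]=[CH:7][S:2]1`

Taken from left to right as drawn, the one reaction is a 1,3-dipolar cycloaddition of a nitrile oxide to a thiocarbonyl group and so is the other.

Both reactions use the same thiocarbonyl compound on the left-hand side: C5 is double-bonded to S2 and carries a tert-butyl group and an oxazole ring, attached through the ring carbon between oxygen and nitrogen. The other partner is a nitrile oxide, with O3, N4 and C7 in a row, a positive charge on N4, a negative charge on O3 and a triple bond between N4 and C7. In the chloro member C7 carries a chlorine atom; in the hydrogen member it carries a hydrogen atom. That is the one group that is changed, and on the left-hand side it sits directly on C7, an atom whose bonds change.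

The right-hand side of each reaction is one molecule with a ring of five atoms: C5, O3, N4, C7 and S2. Two bonds are new there, C7-S2 and O3-C5, and they join the two molecules of the left-hand side. No bond as drawn is gone outright. C7-N4 is a double bond on the right-hand side, and S2-C5 drops to a single bond. The ring is drawn with no formal charges. The chlorine atom of the chloro member and the hydrogen atom of the hydrogen member again sit directly on C7, now a ring carbon bonded to N4 and S2.

Two reaction energies within 1.0 kcal/mol of each other are too close to call; otherwise the more negative one is named as the lower; the four reaction energies are electronic energies, computed at B3LYP-D3(BJ)/def2-SVP; a reaction energy is, for both members, the difference between the separate, relaxed molecules of the two sides, left-hand side subtracted from right-hand side; in the solvent model no structure is relaxed again: reactants and products stand as optimised in the gas phase.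

The chloro member has a reaction energy of -45.6 kcal/mol in the gas phase, the hydrogen member one of -37.7 kcal/mol: the chloro member is lower in reaction energy by 7.9 kcal/mol.

Taken in a conductor-like polarizable continuum model of acetonitrile, the reaction energy is -43.1 kcal/mol in the chloro member's case and -35.3 kcal/mol in the hydrogen member's: a difference of 7.8 kcal/mol, and the chloro member lies lower.

The difference, the hydrogen member's reaction energy less the chloro member's, is itself a reaction energy: that of a formal exchange, the hydrogen member's reaction run forwards and the chloro member's run backwards.

As the medium changes, the chloro member's reaction energy shifts by +2.5 kcal/mol, the hydrogen member's by +2.4 kcal/mol; the difference reads +7.9 kcal/mol in the gas phase and +7.8 kcal/mol in the conductor-like model of acetonitrile and so changes by 0.1 kcal/mol.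

For 83 pairs from 59 reactions of the class, a reaction energy shifts by 2.1 kcal/mol in the median, a difference by 0.2 kcal/mol (sizes only); eight in ten differences change by 0.9 kcal/mol at most; a lower member can be named in the gas phase in 55 pairs: in the conductor-like model of acetonitrile the same member is lower in 53, the other in none, and the call is too close in 2; this pair is part of that count.

For a pair of the class that was not counted, carry the difference in the gas phase over unchanged; eight times out of ten the difference in the conductor-like model of acetonitrile lies within 0.9 kcal/mol of that; in 53 of the 55 ranked pairs the lower member stays the same; the 0.2 kcal/mol of a difference compares with 2.1 kcal/mol for a reaction energy on its own: at least double; the 0.9 kcal/mol reflects how the differences scatter, not how accurate the continuum model is.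

In this pair the difference changes by 0.1 kcal/mol, within the rule's 0.9 kcal/mol; and the chloro member keeps the lower reaction energy from the gas phase to the conductor-like model of acetonitrile.

How often such an estimate holds was counted on some computed cases of the class; for further cases it may hold less often.

With the geometries unchanged, a better level, ωB97M-V/def2-TZVP, gives gas-phase reaction energies of -54.8 kcal/mol for the chloro member and -45.6 kcal/mol for the hydrogen member.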